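In `C[S:5][OH:2]` the bond O2-H2 has to break, and on the alkyne `Clc1ccccc1C[C:7]#[CH:6]` one carbon of C6-C7 has to take H2 while the other takes S5. Two new bonds form, one carbon-hydrogen and one carbon-sulfur, and one bond breaks. O2 stays attached to S5 throughout, and the methyl group stays on S5. C7 carries the methylene link to the chlorinated benzene ring, and C6 carries a hydrogen of its own. The two ends of the triple bond differ, and that gives a fork.

On the sulfur at more substituted carbon path, C7-S5 and C6-H2 form and O2-H2 breaks: `Clc1ccccc1C[C:7]#[CH:6].C[S:5][OH:2]>>C[S@:5]([C:7](Cc1ccccc1Cl)=[CH2:6])=[O:2]`. The product is `[CH2:6]=[C:7](Cc1ccccc1Cl)[S@@:5](C)=[O:2]`, with sulfur and the chlorobenzyl group both on C7, and C6 as a methylene end. On the sulfur at less substituted carbon path the roles swap, with C6-S5 and C7-H2 forming and O2-H2 breaking: `Clc1ccccc1C[C:7]#[CH:6].C[S:5][OH:2]>>C[S@:5](/[CH:6]=[CH:7]/Cc1ccccc1Cl)=[O:2]`. The product is `C[S@@:5](=[O:2])/[CH:6]=[CH:7]/Cc1ccccc1Cl`, with one hydrogen on each carbon of the double bond, and sulfur and the chlorobenzyl group drawn trans across it. In both products C6-C7 ends up drawn as a double bond, O2-S5 has gone from a single to a double bond, and the chlorinated ring and its methylene link come through untouched. Each path is one step with one transition state.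

A chemist looking at this pair has plain questions. Which carbon does sulfur go to? How high is each barrier? How do the two products compare in energy? What do the two transition states look like side by side?

Take the saddle points in turn, and read the three changing bonds in each. One optimised structure has lengths of 1.45 Å for C6-H2 and 2.37 Å for C7-S5 and 1.15 Å for O2-H2 at the transition state of the sulfur at more substituted carbon path. The other has lengths of 1.47 Å for C7-H2 and 2.33 Å for C6-S5 and 1.15 Å for O2-H2 at the transition state of the sulfur at less substituted carbon path.

Now for the energy. Unless something else is named, an energy here is an electronic energy at ωB97M-V/def2-TZVP on geometries from B3LYP-D3(BJ)/def2-SVP in the gas phase and a barrier is counted from the separated molecules. How high is each barrier? Going from the sulfur at less substituted carbon path to the sulfur at more substituted carbon path lowers the barrier in electronic energy above the separated molecules at ωB97M-V/def2-TZVP//B3LYP-D3(BJ)/def2-SVP in the gas phase by 5.0 kcal/mol, from 15.9 kcal/mol to 10.9 kcal/mol. On the question of which carbon takes sulfur, the sulfur at more substituted carbon path is favoured over the sulfur at less substituted carbon path, of the paths computed.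

What about the two products themselves? The reaction energy in electronic energy between the separate, relaxed molecules of the two sides at ωB97M-V/def2-TZVP//B3LYP-D3(BJ)/def2-SVP in the gas phase on the sulfur at less substituted carbon path, -30.9 kcal/mol, and that on the sulfur at more substituted carbon path, -31.9 kcal/mol, are about the same.

That leaves the transition states, and how far each bond has moved on its way from the starting molecules to the product. By bond order is meant the Wiberg bond order in the IAO basis, at B3LYP-D3(BJ)/def2-SVP. Set the two structures next to each other: the two paths are about the same in the O2-H2 distance, the mean share of their change in bond order that the three forming and breaking bonds have made and the synchronicity, all at the transition state. What differs between the paths is the carbon that each atom goes to: H2 to C6 and S5 to C7 on one, H2 to C7 and S5 to C6 on the other.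

Next, how does the hydrogen handover from oxygen to carbon stand on each route? O2-H2 and C6-H2 are about equally far along at the transition state of the sulfur at more substituted carbon path. On the rival route, at the transition state of the sulfur at less substituted carbon path, O2-H2 and C7-H2 are about equally far along.

One comparison remains, and it lets the reader see how far the gap depends on the method. The barrier in electronic energy above the separated molecules at B3LYP-D3(BJ)/def2-SVP in the gas phase on the sulfur at less substituted carbon path, 9.6 kcal/mol, is higher than that on the sulfur at more substituted carbon path, 4.2 kcal/mol.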